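`C[Si](C)(C)O[C:8]1=[CH:9][C@@H:4]([SiH3:1])[CH:5]=[CH:3]1`

Notes on a silyl group changing carbons on a ring. Start with what is drawn: a silyl group, silicon Si1 with three hydrogens, sits on C4, and C4 also carries one hydrogen. C4 is the one saturated carbon of a five-membered carbon ring. Its ring neighbours are C5 and C9. C5 is double-bonded to C3 and C9 is double-bonded to C8, so the ring is a cyclopentadiene, and C3-C8 is the single bond joining the two double bonds. C8 bears the other substituent, a trimethylsilyloxy group, attached through its oxygen. Counting round the ring, C8 stands two bonds from C4 by way of C9, and two bonds from C5 by way of C3.

The reaction as drawn: `C[Si](C)(C)O[C:8]1=[CH:9][C@@H:4]([SiH3:1])[CH:5]=[CH:3]1>>C[Si](C)(C)O[C:8]1=[CH:3][C@H:5]([SiH3:1])[CH:4]=[CH:9]1`.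

Go through the right-hand side atom by atom. Si1 now stands on C5, and C5 is the saturated carbon. C4 keeps its hydrogen, C5 keeps its own, and the trimethylsilyloxy group stays on C8. So Si1-C4 breaks and Si1-C5 forms: one bond to silicon is lost, one is made, and the silyl group has passed to the neighbouring ring carbon. The double bonds of the ring have to change places as well. C4-C9 rises to a double bond and C3-C8 rises to a double bond, while C5-C3 drops to a single bond and C8-C9 drops to a single bond. Nothing enters or leaves the molecule, and both sides are the same kind of silylated ring. How high is the saddle point between these two ends?

No structure was relaxed in a solvent: each number there rests on single points at the gas-phase geometries and is set against the gas phase; energies are electronic, at B3LYP-D3(BJ)/def2-SVP, the barrier counted from the minimum at the reactant end of the path; 0.5 kcal/mol or less counts as about the same. For the passage of Si1 from C4 to C5 the calculation finds a barrier of 15.7 kcal/mol in the gas phase. In the conductor-like model acetonitrile lowers the barrier by 0.5 kcal/mol and toluene lowers it by 0.2 kcal/mol: both count as about the same as in the gas phase. In SMD acetonitrile lowers the barrier by 0.5 kcal/mol and toluene lowers it by 0.1 kcal/mol: both count as about the same as in the gas phase. Which of the two continuum models is used, the conductor-like one or SMD, moves the barrier by no more than 0.5 kcal/mol for either solvent. By charge is meant the IAO charge. The labelled atoms are Si1 of the silyl group and the ring carbons C3, C4, C5, C8 and C9; at them Si1-C4 breaks, Si1-C5 forms, C4-C9 and C3-C8 rise to double bonds, and C5-C3 and C8-C9 drop to single bonds. The labelled atoms bear about as much charge, whatever its sign, at the transition state as at the reactant end of the path. Of every 100 steps computed alike whose labelled atoms bear about as much charge, signs aside, at the transition state, acetonitrile in the conductor-like model lowers the barrier in 47, leaves it about the same in 35 and raises it in 18: this step is one of the 35 with about the same barrier; in SMD acetonitrile leaves this step's barrier about the same.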